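Question: how high is the barrier, how long are the two forming bonds at the saddle point, and where on the path does that saddle point lie, when `C/[CH:3]=[CH:5]/[CH:9]=[CH:8]/OC` and `[CH2:7]=[CH:1]C=O` join to give `CO[C@@H]1C=C[C@H](C)[C@@H](C=O)C1`?

The forecaster could see the drawn structures, the list of bonds that change, the method and the medium. It could see no energy, no distance and no bond order from the calculation. What the drawings show is this: partner A is `C/[CH:3]=[CH:5]/[CH:9]=[CH:8]/OC`, which bears C3, C5, C8 and C9, and partner B is `[CH2:7]=[CH:1]C=O`, which bears C1 and C7. C8 carries the methoxy group and C3 the methyl group; C1 carries the aldehyde group and C7 is a bare methylene end. The bonds C3-C1 and C8-C7 form, so a ring closes. The bonds C3-C5, C9-C8 and C1-C7 each drop to a single bond. The bond C5-C9 rises to a double bond. The reacting atoms make up a ring of six at the transition state, and its shape is exo, with the aldehyde group s-cis to the C1-C7 double bond.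

The forecaster reasoned that the methoxy group gives electrons and that the aldehyde group takes them, so that the two new bonds should be unequal. It reasoned that negative charge building up on C1 would be steadied by the neighbouring aldehyde group, while the positive share would spread over C3, C5 and C9. The forecaster thought that the opposite case would leave negative charge on C7 with nothing to steady it. C8-C7 was therefore expected to be the shorter of the two contacts and C3-C1 the longer. On the energy, the forecaster judged that the exo shape and the pairing of the substituents should put the barrier somewhat above that of the best cycloaddition of this pair. On the position, the forecaster argued that the saddle point should be central, since it pictured an energy-releasing yet clearly activated reaction with forming bonds still long.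

Now the geometry. For the contact between the methyl-bearing and the aldehyde-bearing carbon, the optimised saddle point has a C3-C1 distance of 2.47 Å at the transition state. The forecast of 2.40 Å for C3-C1 came out 0.07 Å too short, which counts as a hit. The other contact, between the methoxy-bearing carbon and the methylene end, comes out with a C8-C7 distance of 2.03 Å. On this second distance, the forecast of 2.15 Å for C8-C7 came out 0.12 Å too long, which counts as a hit. The vibrational analysis of this structure yields a single imaginary frequency of 491i cm-1.

Next the energy, which needs a convention: unless something else is named, an energy here is an electronic energy at ωB97M-V/def2-TZVP on geometries from B3LYP-D3(BJ)/def2-SVP in the gas phase, and a barrier is counted from the separated molecules. Several functionals were applied to one and the same set of structures: keeping the structures of the saddle point and of the minima on both sides as B3LYP-D3(BJ)/def2-SVP gave them, the barrier in electronic energy above the separated molecules in the gas phase is 11.7 kcal/mol at B3LYP-D3(BJ)/def2-SVP, 14.1 kcal/mol at M06-2X/6-31G(d), 17.6 kcal/mol at M06-2X/def2-TZVP, 12.5 kcal/mol at PBE0-D3(BJ)/def2-TZVP and 18.4 kcal/mol at ωB97M-V/def2-TZVP. As to the height of the climb, the blind forecast of 21.0 kcal/mol for the barrier in electronic energy above the separated molecules at ωB97M-V/def2-TZVP//B3LYP-D3(BJ)/def2-SVP in the gas phase came out 2.6 kcal/mol too high. The calculation also finds a reaction energy in electronic energy between the separate, relaxed molecules of the two sides at ωB97M-V/def2-TZVP//B3LYP-D3(BJ)/def2-SVP in the gas phase that comes to -40.4 kcal/mol.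

There remains the place of the saddle point on the path, which is read from bond orders: by bond order is meant the Wiberg bond order in the IAO basis, by charge the IAO charge, at B3LYP-D3(BJ)/def2-SVP. Bond by bond, C3-C1 stands at 27% of its change in bond order at the transition state, and C8-C7 stands at 48% of its change in bond order. Over both bonds, on average the two forming bonds stand at 37% of their change in bond order. Regarding the position, the blind forecast that the transition state would be central does not hold: the saddle point is early.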